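Good morning, everyone. Start with the drawing in front of you: `CC(=O)[C:2]#[N+:6][N-:8]C.COB(OC)[C:5]#[CH:1]>>COB(OC)[c:5]1[n:8](C)[n:6][c:2](C(C)=O)[cH:1]1`. What sits on the atoms that react? In the left-hand partner, C2 carries an acetyl group and is bonded to N6, and a triple bond joins those two atoms. N6 bears the formal positive charge. Its other neighbour, N8, bears the formal negative charge and a methyl group. Now the right-hand partner. C5 carries the boron atom with its two methoxy groups, C1 carries one hydrogen, and C1-C5 is drawn as a triple bond. So you have an acetyl group on one reacting carbon, a methyl group on the reacting nitrogen and the boron on the other reacting carbon.

Which bonds have to form? You can count them off the drawing: C2-C1 forms and N8-C5 forms. On the right of the arrow you see a five-membered ring of two nitrogens and three carbons, with the boron group and the acetyl group on ring carbons and the methyl group on a ring nitrogen. C2-N6 and C1-C5 are both ring bonds there. As drawn, from left to right, this step is a 1,3-dipolar cycloaddition of a nitrile imine to an alkyne.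

What the drawing leaves open is the path, so let us walk it from the reactant end toward the product end. One convention for everything ahead: read every energy as electronic energy at B3LYP-D3(BJ)/def2-SVP in the gas phase unless the sentence names something else, and every barrier as measured from the complex of the two partners. And for the bonds, the bond orders are of Wiberg's kind, in the IAO basis and the charges are IAO charges.

Where does the transition state lie? The transition state comes at 9% of the stretch of the path in which the bonds change. Keep your eye on C2-C1 and N8-C5 here. The point at 9% of the stretch of the path in which the bonds change has an electronic energy at B3LYP-D3(BJ)/def2-SVP in the gas phase of 4.2 kcal/mol above the complex of the two partners, with 2.30 Å for C2-C1 (bond order 0.19), 2.69 Å for N8-C5 (0.07). How high is the climb to it? You are looking at a 4.2 kcal/mol barrier above the complex of the two partners, in electronic energy at B3LYP-D3(BJ)/def2-SVP in the gas phase. Right beside it stands a 6.5 kcal/mol barrier above the complex of the two partners, in electronic energy at ωB97M-V/def2-TZVP//B3LYP-D3(BJ)/def2-SVP in the gas phase.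

How far have the two forming bonds moved at the transition state? At the transition state the two forming bonds stand, on average, at 10% of their change in bond order; under 40% counts as early and over 60% as late, so it is early; the per cent of the stretch measures something else, the place on the way. And do they change together or one after the other? Along the path N8-C5 lags behind C2-C1. By when has each of them made half of its change? C2-C1 has made half of its change by 32% of the stretch of the path in which the bonds change, and N8-C5 has made half of its change by 68% of that stretch. Along the path the bonds change in one stage.

Now look again at C2-C1 and N8-C5. The point at 98% of the stretch of the path in which the bonds change has an electronic energy at B3LYP-D3(BJ)/def2-SVP in the gas phase of 79.9 kcal/mol below the complex of the two partners, with 1.42 Å for C2-C1 (bond order 1.25), 1.48 Å for N8-C5 (1.13). At 98% of that stretch the path is not yet at its end: the energy there lies 23.7 kcal/mol above the minimum at the product end of the path. The step has a reaction energy of -103.6 kcal/mol between the minima at the two ends of the path, in electronic energy at B3LYP-D3(BJ)/def2-SVP in the gas phase.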